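The question is this: by which two paths can `C[C:4]([CH3:11])([CH2:6]C1CCC1)[N+:3](=[O:10])[O-:5]` shed `O=NO`, and what does the calculation say about their transition states and barriers?

Both paths start from that one molecule. C4 carries the nitro group through C4-N3, two methyl groups and a methylene group, and that methylene carbon, C6, leads on to a cyclobutane ring. C4 itself bears no hydrogen, so the hydrogen that ends up on the oxygen O5 has to come from a neighbouring carbon. There lies the fork. Both paths have the same kind of bond change: two bonds break and one forms. They differ in the carbon that gives up its hydrogen.

The methyl hydrogen path runs `C[C:4](CC1CCC1)([CH3:11])[N+:3](=[O:10])[O-:5]>>C[C:4](CC1CCC1)=[CH2:11].[N:3](=[O:10])[OH:5]`. Here H11-C11 breaks, H11-O5 forms and C4-N3 breaks in the same step, and C11-C4 rises to a double bond. The two methyl groups on C4 are alike as drawn, so C11 stands for either of them. The alkene on this side is `[CH2:11]=[C:4](C)CC1CCC1`, with C11 as a methylene end.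

The methylene hydrogen path runs `C[C:4](C)([CH2:6]C1CCC1)[N+:3](=[O:10])[O-:5]>>C[C:4](C)=[CH:6]C1CCC1.[N:3](=[O:10])[OH:5]`. Here H6-C6 breaks, H6-O5 forms and C4-N3 breaks in the same step, and C6-C4 rises to a double bond. The alkene on this side is `C[C:4](C)=[CH:6]C1CCC1`, in which the cyclobutane ring is joined directly to the double-bond carbon C6.

Three questions stay open. How far has each bond come at each transition state? How high is each barrier? What, if anything, sets the two transition states apart?

By bond order is meant the Wiberg bond order in the IAO basis, at B3LYP-D3(BJ)/def2-SVP. Start with the methyl hydrogen path, where H11 is in transfer from C11 to O5. The optimised saddle point has 1.27 Å for H11-O5 and 1.36 Å for H11-C11 and 2.30 Å for C4-N3 at the transition state of the methyl hydrogen path. For the hydrogen in transfer, H11-O5 has covered 53% of the way to its product bond order, and H11-C11 has covered 58% of the way to its product bond order.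

Turn now to the methylene hydrogen path, where H6 is in transfer from C6 to O5. Its saddle point has 1.29 Å for H6-O5 and 1.34 Å for H6-C6 and 2.31 Å for C4-N3 at the transition state of the methylene hydrogen path. For this hydrogen, H6-O5 has covered 51% of the way to its product bond order, and H6-C6 has covered 57% of the way to its product bond order.

The next question is the height of the two barriers. Here the level is ωB97M-V/def2-TZVP//B3LYP-D3(BJ)/def2-SVP in the gas phase, energies are told in electronic energy and a barrier is measured from the reactant at its lowest located minimum, save where something else is named. In the calculation, the barrier in electronic energy above the reactant at its lowest located minimum at ωB97M-V/def2-TZVP//B3LYP-D3(BJ)/def2-SVP in the gas phase on the methyl hydrogen path, 45.6 kcal/mol, and that on the methylene hydrogen path, 46.0 kcal/mol, are about the same. Put as one gap, the barrier in electronic energy above the reactant at its lowest located minimum at ωB97M-V/def2-TZVP//B3LYP-D3(BJ)/def2-SVP in the gas phase of the methylene hydrogen path and that of the methyl hydrogen path lie 0.4 kcal/mol apart, which counts as about the same. On the verdict, the methyl hydrogen path and the methylene hydrogen path lie too close to name a winner.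

That leaves the transition states themselves. Where does each stand on its path? The transition state is late in both paths. The bond to the leaving nitrogen is the next thing to compare: the two paths are about the same in the C4-N3 distance and the share of its change in bond order that C4-N3 has made, all at the transition state.

What differs between the paths is the carbon that gives up its hydrogen, and with it the alkene: C11 ends as a methylene end, and C6 keeps the ring on the double bond. How do the reaction energies of these two alkene sides stand? The reaction energy in electronic energy between the separate, relaxed molecules of the two sides at ωB97M-V/def2-TZVP//B3LYP-D3(BJ)/def2-SVP in the gas phase on the methyl hydrogen path, 23.5 kcal/mol, and that on the methylene hydrogen path, 22.5 kcal/mol, are about the same. The geometry calculation has its own pair of barriers: the barrier in electronic energy above the reactant at its lowest located minimum at B3LYP-D3(BJ)/def2-SVP in the gas phase on the methyl hydrogen path, 43.3 kcal/mol, and that on the methylene hydrogen path, 43.2 kcal/mol, are about the same.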